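One look at `C[C:1](=O)[C@@H:4](C)/[N:3]=[CH:5]/N>>C[C:1](=O)[C@@H:5](N)/[N:3]=[CH:4]\C` brings up the thought of an acetyl group changing carbons. C1 is the carbonyl carbon of that group and starts out bonded to C4, a stereogenic carbon that also bears a methyl group and N3. N3 is doubly bonded to C5, and C5 carries the amino group. On the product side C1 is bonded to C5, which now bears both the amino group and the acetyl group, while C4 keeps its methyl group and is doubly bonded to N3. So C1-C5 forms, C4-C1 breaks, C4-N3 rises to a double bond and C5-N3 drops to a single bond. Both C4 and C5 are bound to N3, so the acetyl carbon travels across a carbon-nitrogen-carbon unit.

The forecaster reasoned that a four-centred thermal shift of this kind should be intrinsically costly. It reasoned that the migrating carbon would have to pass through a near-trigonal-bipyramidal geometry with scant stabilisation, but it was mistaken about that geometry, for which the acetyl carbon has too few neighbours even when bonded to both C4 and C5. The forecaster judged that the carbonyl group might accept some density from the amidine nitrogen. The forecaster expected that help to bring the barrier below that of a plain alkyl shift. For the position of the transition state, the two ends of the step would have to be weighed. The forecaster reasoned that the amino group of the reactant would conjugate with the carbon-nitrogen double bond. The product would trade that conjugation for a simple imine and a saturated carbon carrying both the amino and the acetyl group. Losing the conjugation should place the product above the reactant. The forecaster concluded that the transition state should be late. The forming C1-C5 bond was accordingly expected to be somewhat shorter than the breaking C4-C1 bond.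

The calculation takes these questions one at a time. At the transition state the reacting atoms form a ring of four atoms. The saddle point carries a single imaginary frequency of 917i cm-1, and the path has a single stage. The bond that breaks is the one between the acetyl carbon and C4. The optimised structures have C4-C1 measuring 1.54 Å at the reactant end of the path and C4-C1 measuring 2.15 Å at the transition state. The forecast of 2.20 Å for C4-C1 came out 0.05 Å too long, which counts as a hit. On the receiving carbon, the path carries C1-C5 measuring 2.12 Å and C1-C5 measuring 1.55 Å at the product end of the path. The blind forecast of 2.10 Å for C1-C5 at the transition state came out 0.02 Å too short, which counts as a hit. The imaginary mode divides its motion over these two bonds. Of the stretching of the two forming and breaking bonds in the imaginary mode, C4-C1 makes up 58%.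

How far each bond has come is a question of bond orders. Bond orders are Wiberg bond orders in the IAO basis and charges are IAO charges, at B3LYP-D3(BJ)/def2-SVP. At the saddle point the carbon-carbon pair shows a bond order of 0.32 for C1-C5 at the transition state and a bond order of 0.35 for C4-C1. The pair around N3 shows a bond order of 1.28 for C4-N3 and a bond order of 1.32 for C5-N3. In terms of progress, C1-C5 stands at 35% of its change in bond order, and C4-C1 stands at 64% of its change in bond order. At the transition state, C1-C5 is less advanced than C4-C1. On average the two forming and breaking bonds stand at 49% of their change in bond order at the transition state, with a synchronicity of 0.70 at the transition state. The blind forecast that the transition state would be late does not hold: the transition state is central.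

C4 and C5 are the two carbons that trade their double bond to N3. The calculation assigns C4 with a charge of -0.03 e at the reactant end of the path and C4 with a charge of -0.11 e at the transition state. The second carbon comes with C5 with a charge of 0.13 e at the reactant end of the path and C5 with a charge of 0.03 e at the transition state.

Energy remains. What follows is electronic energy at ωB97M-V/def2-TZVP on geometries from B3LYP-D3(BJ)/def2-SVP in the gas phase wherever nothing else is named, with each barrier counted from the minimum at the reactant end of the path. For the step as a whole the calculation arrives at a reaction energy in electronic energy between the minima at the two ends of the path at ωB97M-V/def2-TZVP//B3LYP-D3(BJ)/def2-SVP in the gas phase that comes to 11.8 kcal/mol. The climb to the saddle point comes next. The barrier in electronic energy above the minimum at the reactant end of the path in the gas phase, always with the saddle point and the minima on both sides as optimised at B3LYP-D3(BJ)/def2-SVP, comes to 74.9 kcal/mol at B3LYP-D3(BJ)/def2-SVP, 78.0 kcal/mol at M06-2X/def2-TZVP and 80.5 kcal/mol at ωB97M-V/def2-TZVP. The blind forecast of 42.0 kcal/mol for the barrier in electronic energy above the minimum at the reactant end of the path at ωB97M-V/def2-TZVP//B3LYP-D3(BJ)/def2-SVP in the gas phase came out 38.5 kcal/mol too low.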